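`O=[C:6]1[CH2:1][C@H:8](c2c(F)c(F)c(F)c(F)c2F)[O:9]1>>O=[C:6]=[O:9].Fc1c(F)c(F)c([CH:8]=[CH2:1])c(F)c1F`

`O=[C:6]1[CH2:1][C@H:8](c2ccc(Br)cc2)[O:9]1>>O=[C:6]=[O:9].Brc1ccc([CH:8]=[CH2:1])cc1`

Read from left to right, both reactions drawn here are of one class: each is a loss of carbon dioxide from a beta-lactone ([2+2] cycloreversion to an alkene).

What stays the same in both reactions is the core: a four-membered ring of three carbons and one oxygen, carrying a carbonyl group, with a benzene ring attached to it. In the pentafluorophenyl member and the 4-bromophenyl member alike, the ring atoms run in this order: the carbonyl carbon C6, the methylene carbon C1, then C8, which carries one hydrogen and the benzene ring, and then the ring oxygen O9, which closes back onto C6.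

The bond changes are shared as well. C1-C6 breaks and C8-O9 breaks, and these two bonds lie on opposite sides of the ring. C1-C8 rises to a double bond. O9-C6 rises to a double bond, beside the carbonyl oxygen that C6 already holds.

The one group that changes is the substituent on C8, so it sits directly on an atom that gives up a bond. In the pentafluorophenyl member it is a benzene ring with fluorine on all five free positions. In the 4-bromophenyl member it is a benzene ring with one bromine, opposite the point of attachment to C8, and hydrogen on the other four free positions.

Each reaction gives two products. C6, O9 and the carbonyl oxygen leave as carbon dioxide. C1 and C8 stay behind as the vinyl group of an alkene, which stands on the pentafluorophenyl ring in one product and on the 4-bromophenyl ring in the other.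

A barrier means, for both members, the height above the reactant at its lowest located minimum; no structure is optimised anew for either level: the geometries are those of B3LYP-D3(BJ)/def2-SVP; the kind of energy and the medium stay the same throughout: electronic energy, in the gas phase; gaps of 1.0 kcal/mol or less are left uncalled.

At B3LYP-D3(BJ)/def2-SVP the barrier is 34.1 kcal/mol for the pentafluorophenyl member and 32.0 kcal/mol for the 4-bromophenyl member: the two lie 2.1 kcal/mol apart, and the 4-bromophenyl member has the lower barrier.

At ωB97M-V/def2-TZVP, the pentafluorophenyl member has a barrier of 41.4 kcal/mol and the 4-bromophenyl member one of 39.2 kcal/mol: the two lie 2.2 kcal/mol apart, and the 4-bromophenyl member has the lower barrier.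

Set against B3LYP-D3(BJ)/def2-SVP, ωB97M-V/def2-TZVP moves the pentafluorophenyl member's barrier by +7.3 kcal/mol and the 4-bromophenyl member's by +7.2 kcal/mol; the 4-bromophenyl member's barrier less the pentafluorophenyl member's makes a gap of -2.1 kcal/mol before the change and of -2.2 kcal/mol after, a move of 0.1 kcal/mol.

For the 196 pairs counted in this class, which 106 reactions make up, a single barrier moves by a median of 6.1 kcal/mol, the gap of a pair by a median of 0.8 kcal/mol, signs left aside; eight of ten gaps stay within 2.0 kcal/mol; counted over the 151 pairs whose gap is called at B3LYP-D3(BJ)/def2-SVP: the same order at ωB97M-V/def2-TZVP in 119, the other order in 4, too close to call in 28; this pair is among those counted.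

Should a further pair of this class come up, the gap at ωB97M-V/def2-TZVP is estimated as the gap at B3LYP-D3(BJ)/def2-SVP, plus or minus 2.0 kcal/mol in eight cases of ten; against a gap's 0.8 kcal/mol, a barrier's own median move is 6.1 kcal/mol: twice as much or more; none of these numbers says how accurate either level is.

This pair's gap moves by 0.1 kcal/mol, within the allowance of 2.0 kcal/mol; the order of the two holds, with the 4-bromophenyl member the lower at B3LYP-D3(BJ)/def2-SVP as at ωB97M-V/def2-TZVP.

How often such an estimate holds was counted on some computed cases of the class; for further cases it may hold less often.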